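Here is what a forecaster saw on the board, and nothing else: `CC[N+:8](=[CH2:2])[O-:5].CCC(=O)/[CH:4]=[CH:3]\C>>CCC(=O)[C@@H:4]1[O:5][N:8](CC)[CH2:2][C@@H:3]1C`. What was the forecaster's first thought? The forecaster reasoned that both new bonds should form in one passage through a single transition state, but that they need not get equally far.

Before you follow that thought, let us name what is on the board. The step drawn here, read from left to right, is a 1,3-dipolar cycloaddition of a nitrone to an alkene. Partner A is `[CH2:2]=[N+:8]([O-:5])CC`, which bears C2, O5 and N8, and partner B is `C/[CH:3]=[CH:4]\C(=O)CC`, which bears C3 and C4. Now read the drawing with me. N8 is bonded to C2, to O5 and to an ethyl group. C3 bears a methyl group, and C4 bears the propanoyl group. The new bonds are C2-C3 and O5-C4, and they close a ring of five atoms: C2, C3, C4, O5 and N8.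

So what can you reason from this alone? In the forecaster's view the ketone group withdrew density from C3 through the double bond. It mistook C2 for the more nucleophilic end of the dipole and O5 for the less nucleophilic one, whereas in a nitrone the oxygen is the nucleophilic end. The forecaster concluded that the contact from C2 to C3 should carry the charge transfer, while the carbon-oxygen contact should lag. It expected C2-C3 to stand appreciably further along than O5-C4 at the transition state. The forecaster judged a cis-disubstituted alkene to be a somewhat reluctant partner, and it reasoned that the barrier should stay off the low end. The forecaster argued that two strong new sigma bonds should make the step strongly exothermic. It concluded that the transition state should lie early, with both forming bonds still long. It guessed a figure for the barrier and a length for each forming bond.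

Now open the calculation. The path runs in one stage. The saddle point on this path carries a single imaginary frequency of 447i cm-1.

Where does the carbon-carbon contact stand? Walk back along the path and you find C2-C3 measuring 1.54 Å at the product end of the path, and then C2-C3 measuring 2.01 Å at the transition state. The forecast of 2.18 Å for C2-C3 is 0.17 Å longer than the calculated value.

And the carbon-oxygen contact? The same walk gives O5-C4 measuring 1.44 Å at the product end of the path, and then O5-C4 measuring 2.30 Å at the transition state. The forecast of 2.34 Å for O5-C4 is 0.04 Å longer than the calculated value and counts as a hit.

Lengths are one ruler; you also want a second one. Charges are IAO charges and bond orders are Wiberg bond orders in the IAO basis, at B3LYP-D3(BJ)/def2-SVP. What has happened to the old bonds? Inside partner A you see a C2-N8 bond order of 1.31 at the transition state and an N8-O5 bond order of 1.26, and inside partner B you see a C3-C4 bond order of 1.42.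

How far have the new bonds come? The bond order of C2-C3 at the transition state, 0.48, is larger than that of O5-C4, 0.27. C2-C3 has made 49% of its change in bond order at the transition state, and O5-C4 has made 29% of its change in bond order. On average the two forming bonds stand at 39% of their change in bond order. The blind forecast that the transition state would be early holds: this is an early transition state.

That leaves the energies, so fix the convention. The setting, unless another is named: electronic energy, ωB97M-V/def2-TZVP//B3LYP-D3(BJ)/def2-SVP, the gas phase, with a barrier measured from the complex of the two partners.

What does it cost to bend the two partners into this geometry? The electronic distortion energy of partner B at B3LYP-D3(BJ)/def2-SVP in the gas phase, 11.3 kcal/mol, is smaller than that of partner A, 13.9 kcal/mol. Against that cost stands an electronic interaction energy of -21.6 kcal/mol between the two distorted partners at the transition state at B3LYP-D3(BJ)/def2-SVP in the gas phase.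

Which pair of frontier orbitals lies closer? The gap from the HOMO of partner A to the LUMO of partner B at B3LYP-D3(BJ)/def2-SVP, 4.6 eV, is smaller than the gap from the HOMO of partner B to the LUMO of partner A at B3LYP-D3(BJ)/def2-SVP, 6.0 eV.

What does the whole step deliver? Over the full path the calculation arrives at a reaction energy that comes to -21.6 kcal/mol in electronic energy between the minima at the two ends of the path at ωB97M-V/def2-TZVP//B3LYP-D3(BJ)/def2-SVP in the gas phase.

And how high is the pass? The barrier in electronic energy above the complex of the two partners in the gas phase, always with the saddle point and the minima on both sides as optimised at B3LYP-D3(BJ)/def2-SVP, comes to 13.9 kcal/mol at B3LYP-D3(BJ)/def2-SVP, 13.4 kcal/mol at B3LYP-D3(BJ)/6-31G(d), 12.9 kcal/mol at PBE0-D3(BJ)/def2-TZVP, 16.7 kcal/mol at ωB97X-D/6-311+G(d,p) and 17.5 kcal/mol at ωB97M-V/def2-TZVP. The blind forecast of 15.5 kcal/mol for the barrier in electronic energy above the complex of the two partners at ωB97M-V/def2-TZVP//B3LYP-D3(BJ)/def2-SVP in the gas phase lies 2.0 kcal/mol under the calculated value and counts as a hit.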